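`CC(=O)N(C)[C:2]1=[CH:8][C@@H:9]2[CH2:11][CH2:10][C@H:1]1[C:5](C#N)=[C:7]2C#N`

Keep your eye on C9-C11 and C1-C10 as you read the step: `CC(=O)N(C)[C:2]1=[CH:8][C@@H:9]2[CH2:11][CH2:10][C@H:1]1[C:5](C#N)=[C:7]2C#N>>CC(=O)N(C)[c:2]1[cH:8][cH:9][c:7](C#N)[c:5](C#N)[cH:1]1.[CH2:11]=[CH2:10]`. The step drawn here, read from left to right, is a retro-Diels-Alder loss of an alkene from a bicyclooctadiene to an arene. Both of those bonds break. Which bonds are made? Between atoms that are apart in the reactant, none: every other change sits on a bond already drawn. So look at the reactant. C1 and C9 are the two bridgehead carbons, each bearing one hydrogen, and three two-carbon bridges join them. One bridge is C10 and C11, two methylene carbons joined by a single bond. Another is C2 and C8, joined by a double bond: C2 is bonded to C1 and carries a nitrogen that also bears a methyl group and an acetyl group, while C8 is bonded to C9 and bears one hydrogen. The third bridge is C5 and C7, again joined by a double bond: C5 is bonded to C1, C7 is bonded to C9, and each of the two carries a cyano group. What becomes of the saturated bridge? It leaves as ethene, and C10-C11 rises to a double bond. What is new in the other product? The six carbons C1, C2, C8, C9, C7 and C5 now form a benzene ring. C9-C8, C9-C7, C2-C1 and C1-C5 gain double-bond character, while C8-C2 and C5-C7, drawn double in the reactant, give some of theirs up. And the substituents? C1, C8 and C9 each keep one hydrogen, C2 keeps its nitrogen, and C5 and C7 keep their cyano groups. Both barriers are electronic energies in the gas phase, counted from the reactant at its lowest located minimum, on geometries from B3LYP-D3(BJ)/def2-SVP. -1.7 kcal/mol: by so much this step's barrier moves from B3LYP/def2-SVP, 33.7 kcal/mol, to B3LYP-D3(BJ)/def2-SVP, 32.0 kcal/mol. The 112 steps of its class computed alike show -1.1 kcal/mol in the median for that change, eight of ten between -1.5 kcal/mol and -0.8 kcal/mol: this step lies under the lower end of that span. For a next step of this class computed alike: add the class's median to the barrier at B3LYP/def2-SVP and allow for 0.4 kcal/mol: in eight of ten or more of these steps the sum lay that near the barrier at B3LYP-D3(BJ)/def2-SVP. For this step the sum did not come within the allowance: 32.6 kcal/mol, 0.6 kcal/mol from its barrier at B3LYP-D3(BJ)/def2-SVP; taken as it is, the barrier at B3LYP/def2-SVP misses that at B3LYP-D3(BJ)/def2-SVP by 1.7 kcal/mol; this step is itself among the 112 steps counted.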